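`C[S@@:9](=[O:8])[CH2:1][CH:3](CC#N)CC#N`

You have to make H3-O8 and break H3-C3 and C1-S9 in this reaction: `C[S@@:9](=[O:8])[CH2:1][CH:3](CC#N)CC#N>>C[S:9][OH:8].N#CC[C:3](CC#N)=[CH2:1]`. The step drawn here, read from left to right, is a sulfoxide syn elimination.

What are you looking at on the left? One molecule, the sulfoxide `C[S@@:9](=[O:8])[CH2:1][CH:3](CC#N)CC#N`. Its sulfur, S9, carries a methyl group, the oxygen O8 through a drawn double bond, and the methylene carbon C1; it is a stereocentre, drawn with a defined configuration. C1 links the sulfur to C3. And what sits at C3? The hydrogen H3 and two cyanomethyl arms, alike as drawn. Where does H3 go? It passes from C3 to O8. C1 parts from the sulfur, and C3-C1 rises to a double bond. Two molecules result. One is the alkene `[CH2:1]=[C:3](CC#N)CC#N`, with C1 now a terminal methylene end. The other is `C[S:9][OH:8]`, where O8 bears the former H3 and is joined to the sulfur by a single bond.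

On geometries from B3LYP-D3(BJ)/def2-SVP throughout: electronic energies in the gas phase, with barriers from the reactant at its lowest located minimum. This step's barrier reads 23.3 kcal/mol at B3LYP-D3(BJ)/def2-SVP and 30.7 kcal/mol at B3LYP-D3(BJ)/def2-TZVP, a move by +7.4 kcal/mol. The median move among 121 steps of its class computed alike is +6.1 kcal/mol; the middle eight tenths reach from +5.0 kcal/mol to +7.2 kcal/mol: this step lies over the upper end of that span. The barrier at B3LYP-D3(BJ)/def2-TZVP of a next step computed alike is estimated by its barrier at B3LYP-D3(BJ)/def2-SVP with the class's median added, give or take 1.1 kcal/mol: among the steps counted the allowance covered eight of ten or more. The bare distance between this step's two barriers is 7.4 kcal/mol; the median puts the sum at 29.4 kcal/mol, a distance of 1.3 kcal/mol: outside the allowance. The 121 steps counted do not include this step.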